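Bonds to make and break in `C=[CH:2][CH:4](C)[C:9](C)=O>>C=[C:2]=[CH:4]C.C[CH:9]=O`: C9-H2 forms, C2-H2 breaks, C4-C9 breaks. The bonds that change in this step: a carbon-hydrogen bond forms, a carbon-carbon bond breaks, a carbon-hydrogen bond breaks and a carbon-carbon single bond becomes a double bond; the members of its class, steps that start from one molecule, drawn from two public data sets and recomputed here, share this pattern. For the class it counts which bonds change and which of them share an atom, nothing else in the molecule; no member has more than 10 non-hydrogen atoms.

The reactant is an open-chain ketone. C9 is its carbonyl carbon: it bears the oxygen and a methyl group, is joined to C4, and has no hydrogen on it. C4 is a saturated carbon bearing one hydrogen and a methyl group, and its remaining bond goes to C2. C2 is the inner carbon of a vinyl group: it bears H2 and is doubly bonded to a terminal methylene carbon. C2 and C9 are both bonded to C4 and not to each other. H2 is bonded to C2 in the reactant and to C9 in the product. At the saddle point the reacting atoms C2, C4, C9 and H2 form a ring of four atoms. One molecule gives two. One product is an allene: C4-C2 rises to a double bond, and C2 now bears no hydrogen and is doubly bonded to both C4 and the methylene carbon. The other product is acetaldehyde, where C9 now bears the former H2 beside its oxygen and methyl group.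

In this class one molecule passes through the saddle point; its barriers here are measured from the minimum at the reactant end of the path, at B3LYP-D3(BJ)/def2-SVP, gas phase, on that level's own geometries and harmonic frequencies. A barrier with zero-point energy is the electronic barrier plus the change in the energy that vibrations retain at absolute zero. This step's barrier: 91.1 kcal/mol in electronic energy, 86.9 kcal/mol with zero-point energy; the correction is -4.2 kcal/mol. The class is counted over 270 steps: their median correction is -3.7 kcal/mol, and four in five of them fall between -5.7 kcal/mol and -2.9 kcal/mol; the step told here lies inside that range. The rule to carry over: electronic barrier less 3.7 kcal/mol gives the barrier with zero-point energy, within 2.0 kcal/mol for at least four in five counted steps. Checked on this step itself: 87.4 kcal/mol from the rule, 86.9 kcal/mol from the calculation, a distance of 0.5 kcal/mol, inside the margin.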